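Which bonds change when this small ring opens, and how high is the barrier to it?

Start with what the drawing shows at the reacting atoms: `CC(=O)[C@@H:6]1[CH:2]=[CH:8][O:1]1>>CC(=O)/[CH:6]=[CH:2]/[CH:8]=[O:1]`. As drawn, from left to right, this step is a four-electron ring opening of a 2H-oxete.

The reactant is a four-membered ring of three carbons and one oxygen, running from O1 to C6, on to C2 and C8, and back to O1. C6 is the one saturated ring carbon and a stereocentre: it carries a hydrogen and an acetyl group, whose carbonyl carbon is bonded directly to C6. That acetyl group lies outside the ring, and none of its bonds is among those that change. C2 and C8 share the double bond of the ring, and each bears one hydrogen. The other neighbour of C2 is C6, and the other neighbour of C8 is O1. O1 has just its two ring bonds, one to C6 and one to C8.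

Four bonds change, all of them among these four ring atoms. O1-C6 breaks. C2-C6 rises to a double bond, O1-C8 rises to a double bond, and C8-C2 drops to a single bond. Reactant and product are isomers, with no atom gained or lost.

The product, `CC(=O)/[CH:6]=[CH:2]/[CH:8]=[O:1]`, is an open chain. New in it are a carbon-carbon double bond between C6 and C2, drawn trans, and an aldehyde carbonyl in which C8 bears O1 as a terminal oxygen. C6 now bears the acetyl group, its hydrogen and the double bond to C2.

On geometries from B3LYP-D3(BJ)/def2-SVP throughout: electronic energies in the gas phase, with barriers from the reactant at its lowest located minimum. At B3LYP-D3(BJ)/def2-SVP this step's barrier is 25.8 kcal/mol, at ωB97M-V/def2-TZVP 29.6 kcal/mol: a move by +3.8 kcal/mol. Over 206 steps of the class, computed alike, that change has a median of +3.3 kcal/mol; its middle eight tenths run from +2.5 kcal/mol to +4.7 kcal/mol: this step lies inside that span. In eight of ten or more of these steps the class's median, added to the barrier at B3LYP-D3(BJ)/def2-SVP, gave the barrier at ωB97M-V/def2-TZVP to within 1.4 kcal/mol: on a next step of the class computed alike allow for that much. This step's own sum, 29.1 kcal/mol, misses its barrier at ωB97M-V/def2-TZVP by 0.5 kcal/mol: within the allowance.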